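`O=[C:4]1[CH2:6]/[C:2](=C/Cc2ccccc2)[O:3]1`

The bonds to be broken and made stand at C6-C4, O3-C2, C6-C2 and C4-O3 in the reaction as drawn: `O=[C:4]1[CH2:6]/[C:2](=C/Cc2ccccc2)[O:3]1>>O=[C:4]=[O:3].C(Cc1ccccc1)=[C:2]=[CH2:6]`. As drawn, from left to right, this step is a loss of carbon dioxide from a 4-alkylidene beta-lactone to an allene. The reactant is a four-membered ring of C2, O3, C4 and C6, with O3 as its ring oxygen. C4 is the carbonyl carbon of the lactone: it carries an exocyclic oxygen by a double bond and is joined in the ring to O3 and C6. C6 is a methylene carbon with two hydrogens, bonded to C4 and C2. C2 is bonded to O3 and C6 and carries an exocyclic double bond to an unlabelled carbon with one hydrogen, and a benzyl group stands on that carbon. The product side holds two separate molecules. One is carbon dioxide, `O=[C:4]=[O:3]`, whose carbon is C4, bearing O3 and the carbonyl oxygen of the lactone by double bonds. The other is the allene `[CH2:6]=[C:2]=CCc1ccccc1`, a chain of C6, C2 and the benzyl-bearing carbon joined by two double bonds, with C2 in the middle and C6 as its methylene end. The C6-C4 bond breaks, and the O3-C2 bond breaks. C6-C2 rises to a double bond, and C4-O3 rises to a double bond. By reaction energy is meant the difference between the separate, relaxed molecules of the two sides; the geometries come from B3LYP-D3(BJ)/def2-SVP and stay the same at both levels; the energies are electronic, in the gas phase. This step's reaction energy reads -1.5 kcal/mol at B3LYP/def2-SVP and 1.6 kcal/mol at B3LYP-D3(BJ)/def2-SVP: a shift of +3.1 kcal/mol; the reaction energy's sign turns between the two levels. For this class (60 counted steps), the median shift is +3.3 kcal/mol and eight of ten fall between +2.9 kcal/mol and +4.5 kcal/mol; this step is among those counted and lies inside that span. For a further step of this class, its reaction energy at B3LYP/def2-SVP plus 3.3 kcal/mol stands for the one at B3LYP-D3(BJ)/def2-SVP, give or take 1.2 kcal/mol (how far that span reaches from its median); it is the shift's spread that the margin measures: how near either level comes to the true value is another matter. Applied to this step, the rule turns -1.5 kcal/mol into 1.8 kcal/mol (plus 3.3 kcal/mol), where B3LYP-D3(BJ)/def2-SVP gives 1.6 kcal/mol; the difference, 0.2 kcal/mol, is inside the margin.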